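`CC[C:3]#[N+:2][O-:8].FC(F)(F)[C:6]#[CH:7]>>CC[c:3]1[n:2][o:8][c:6](C(F)(F)F)[cH:7]1`

`CC[C:3]#[N+:2][O-:8].COB(OC)[C:6]#[CH:7]>>CC[c:3]1[n:2][o:8][c:6](B(OC)OC)[cH:7]1`

One class holds both reactions shown: taken from left to right as drawn, either one is a 1,3-dipolar cycloaddition of a nitrile oxide to an alkyne.

The trifluoromethyl member and the dimethoxyboryl member have the same nitrile oxide on the left-hand side: C3 carries an ethyl group and is triply bonded to N2, and N2 is bonded to O8, with a formal positive charge on N2 and a formal negative charge on O8. Its partner on that side is a terminal alkyne, with C6 triply bonded to C7 and a hydrogen on C7. Each right-hand side is a single molecule containing a ring of five atoms, running C3, N2, O8, C6, C7 and back to C3. The new bonds are C3-C7 and O8-C6, the same in both members. C3-N2 and C7-C6 are triple bonds on the left-hand side and ring double bonds on the right-hand side, and the formal charges on N2 and O8 are gone. The one group that is changed is on C6: a trifluoromethyl group in the trifluoromethyl member, and a dimethoxyboryl group, attached through boron, in the dimethoxyboryl member. On each side of both reactions the group therefore sits directly on an atom whose bonds change, and in the ring that atom is bonded to O8 and C7.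

Neither the kind of energy nor the level changes: each number is an electronic reaction energy at B3LYP-D3(BJ)/def2-SVP; one definition serves both members: right-hand side less left-hand side, taken between the separate, relaxed molecules of the two sides; two reaction energies within 1.0 kcal/mol of each other are too close to call; otherwise the more negative one is named as the lower; reactants and products keep their gas-phase structures, and the solvent model is applied to these in a single-point calculation.

In the gas phase the trifluoromethyl member shows a reaction energy of -83.6 kcal/mol, the dimethoxyboryl member one of -78.4 kcal/mol, so that the trifluoromethyl member lies 5.2 kcal/mol lower.

The trifluoromethyl member has a reaction energy of -82.1 kcal/mol in a conductor-like polarizable continuum model of toluene, the dimethoxyboryl member one of -76.3 kcal/mol; the trifluoromethyl member's reaction energy is the lower of the two, by 5.8 kcal/mol.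

The difference, the dimethoxyboryl member's reaction energy less the trifluoromethyl member's, is itself a reaction energy: that of a formal exchange, the dimethoxyboryl member's reaction run forwards and the trifluoromethyl member's run backwards.

From the gas phase to the conductor-like model of toluene, +1.5 kcal/mol is the shift of the trifluoromethyl member's reaction energy and +2.1 kcal/mol that of the dimethoxyboryl member's; with its sign, the difference is +5.2 kcal/mol before and +5.8 kcal/mol after the change, 0.6 kcal/mol apart.

Within the class (245 counted pairs from 172 reactions), by size, reaction energies shift by 1.2 kcal/mol in the median and differences change by 0.2 kcal/mol; eight in ten differences change by no more than 0.4 kcal/mol; ranking is possible in the gas phase for 156 pairs: in the conductor-like model of toluene the ranking comes out the same in 147, opposite in none, too close to call in 9; this pair is one of the pairs counted for the class.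

On a further pair from this class, no correction is applied: the difference in the gas phase is taken over in the conductor-like model of toluene, and eight times out of ten that misses by 0.4 kcal/mol or less; the ranking is kept in 147 of 156 ranked pairs; for a single reaction energy the median shift is 1.2 kcal/mol: at least twice a difference's 0.2 kcal/mol; the accuracy of the continuum model is not what these counts test.

Held against that rule, this pair's difference changes by 0.6 kcal/mol, outside the rule's 0.4 kcal/mol; in the gas phase as in the conductor-like model of toluene, the lower reaction energy belongs to the trifluoromethyl member.

How often such an estimate holds was counted on some computed cases of the class; for further cases it may hold less often.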